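`COC(=O)[C@:8]12C[C@@](C)([N+](=O)[O-])[C@H:7]([CH:6]=[CH:2]1)[O:5][C:3]2=O>>COC(=O)[C:8]1=[CH:2][CH:6]=[CH:7][C@](C)([N+](=O)[O-])C1.O=[C:3]=[O:5]`

`COC(=O)[C@:8]12CC(C)(C)[C@H:7]([CH:6]=[CH:2]1)[O:5][C:3]2=O>>COC(=O)[C:8]1=[CH:2][CH:6]=[CH:7]C(C)(C)C1.O=[C:3]=[O:5]`

The pair shown is made of two reactions of a single class: each time, from left to right as drawn, a retro-Diels-Alder loss of carbon dioxide from the bicyclic adduct of a 2-pyrone and an alkene.

One swap separates the two: the nitro member has a nitro group where the methyl member has a methyl group, on the ring carbon bonded to C7. That carbon also carries a methyl group in both members.

Left-hand side, each member: one bicyclic molecule, bridgeheads C7 and C8, three two-atom bridges between them. One bridge is C2-C6, drawn as a double bond. One is the O5-C3 unit, with a carbonyl oxygen on C3. The third is a methylene carbon on C8 plus the substituted carbon on C7.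

Right-hand side, each member: two molecules, carbon dioxide and a six-membered all-carbon ring.

Two bonds break, C8-C3 and C7-O5, the same two in both members. C2-C6 drops to a single bond. C8-C2 rises to a double bond, and so does C6-C7, which puts two ring double bonds on the right, with C2-C6 between them. O5-C3 rises to a double bond in the carbon dioxide, whose second oxygen is the old carbonyl oxygen of C3.

Position of the swapped group: it stands on none of the labelled atoms. Its carbon is next to C7 on both sides of the arrow, and the methylene carbon lies between that carbon and C8.

Structures are not part of the comparison: reactants and products are those of B3LYP-D3(BJ)/def2-SVP, and so are the harmonic frequencies; the level B3LYP-D3(BJ)/def2-SVP and the gas phase are common to the four reaction energies; both reaction energies are defined alike: the difference between the separate, relaxed molecules of the two sides, with the left-hand side subtracted; lower means further towards the negative; at 1.0 kcal/mol or less apart, two reaction energies are too close to call; the conditions behind a free energy are an ideal gas at 1 atm for each molecule, and 298.15 K; two product molecules have more free motion than the one reactant had, and only the free energy counts that gain of entropy.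

The nitro member has a reaction energy of -10.4 kcal/mol in electronic energy, the methyl member one of -8.7 kcal/mol; the difference comes to 1.7 kcal/mol, and the lower value belongs to the nitro member.

In free energy the reaction energy of the nitro member is -25.8 kcal/mol and that of the methyl member -23.8 kcal/mol: a difference of 2.0 kcal/mol, and the nitro member lies lower.

Subtracting the nitro member's reaction energy from the methyl member's gives the energy of a formal exchange: the methyl member's reaction forwards, the nitro member's backwards.

The step from electronic energy to free energy changes the reaction energy of the nitro member by -15.4 kcal/mol and that of the methyl member by -15.1 kcal/mol; with its sign, the difference is +1.7 kcal/mol before and +2.0 kcal/mol after the change, 0.3 kcal/mol apart.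

For this class the count runs over 107 pairs, which draw on 109 reactions: the median shift of a reaction energy is 15.3 kcal/mol in size, the median change of a difference 0.3 kcal/mol; eight in ten differences change by 0.8 kcal/mol or less; for the 50 pairs that can be ranked in electronic energy, the ranking in free energy is the same in 47, reversed in none and too close to call in 3; this pair is one of the pairs counted for the class.

If a further pair from the class is to be judged, take the difference in free energy to be its value in electronic energy: within 0.8 kcal/mol of that value eight times out of ten; the ranking is kept in 47 of 50 ranked pairs; single reaction energies are shifted at least twice as much, 15.3 kcal/mol against 0.3 kcal/mol in the median; the accuracy of the harmonic treatment is not what these counts test.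

This pair's own difference changes by 0.3 kcal/mol between the two settings, within the rule's 0.8 kcal/mol; in electronic energy as in free energy, the lower reaction energy belongs to the nitro member.

How often such an estimate holds was counted on some computed cases of the class; for further cases it may hold less often.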